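In `C/[N:3]=[N+:5](\C)[N-:8]c1ccccc1.C[C:4]#[CH:7]>>C[N:3]1[N:5](C)[N:8](c2ccccc2)[C:4](C)=[CH:7]1` you have two new bonds to make, N3-C7 and N8-C4. The step drawn here, read from left to right, is a 1,3-dipolar cycloaddition of an azimine to an alkyne.

What are the two molecules? The azimine `C/[N:3]=[N+:5](\C)[N-:8]c1ccccc1` is an open chain of three nitrogens, N3, N5 and N8. N3 carries a methyl group and is doubly bonded to N5. N5 carries a second methyl group and a formal positive charge. N8 is singly bonded to N5 and carries a phenyl group and a formal negative charge. The alkyne `[CH:7]#[C:4]C` is propyne, with C4 and C7 joined by the triple bond. Which nitrogen goes to which carbon? C4 bears a methyl group and takes N8, the nitrogen with the phenyl group, while C7 bears a hydrogen atom and takes N3. N3-N5 drops to a single bond, and C7-C4 drops to a double bond. What do you get? The product `CC1=CN(C)N(C)N1c1ccccc1` is a five-membered ring of three nitrogens and two carbons, and it has no formal charges.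

The level is B3LYP-D3(BJ)/def2-SVP throughout, and the kind of energy is electronic; the structures are the gas-phase ones throughout, and a solvent model is laid on them in single-point calculations; barriers are heights above the separated molecules. In a conductor-like polarizable continuum model of acetonitrile this step's barrier is 15.7 kcal/mol; in the SMD (solvation model based on density) continuum model of acetonitrile it is 15.2 kcal/mol: the change of model shifts the barrier by -0.5 kcal/mol. Looking at all 418 counted steps of this class, the barrier shifts by a median of -1.0 kcal/mol, in eight of ten steps by -1.5 kcal/mol to -0.5 kcal/mol; this step belongs to those counted and lies at the upper edge of that span. Turning to a further step of this class, the barrier in the SMD model of acetonitrile is estimated as the one in the conductor-like model of acetonitrile less 1.0 kcal/mol, in most cases within 0.5 kcal/mol, the farthest that the span runs from its median; the margin is on the shift alone, not on how true either model is. Worked through for this step, 15.7 kcal/mol less 1.0 kcal/mol equals 14.7 kcal/mol, while the SMD model of acetonitrile gives 15.2 kcal/mol, a distance of 0.5 kcal/mol, inside the margin; with nothing taken off the gap would be the same, 0.5 kcal/mol.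

How often such an estimate holds was counted on some computed cases of the class; for further cases it may hold less often.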